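What does one group, placed right beside the sulfur, do to this step? The methoxymethyl member runs as `C[C:7](C)=[O+:8][O-:1].COCC1([SH:6])CC1>>COCC1([S:6][C:7](C)(C)[O:8][OH:1])CC1`. H6 passes from S6 to O1 while S6 takes up C7: C7-S6 forms, O1-H6 forms, S6-H6 breaks, and C7-O8 drops to a single bond. The cyano member starts from `N#CC1([SH:6])CC1` and meets the same `C[C:7](C)=[O+:8][O-:1]`. Each sulfur compound carries a three-membered ring. The methoxymethyl or cyano group stands on the ring carbon that bears S6, next to an atom that loses one bond and gains another; the partner that brings C7 and O1 is the same in both.

How high is the barrier in each member? Which bond at the transition state answers to the change, and where does the charge sit?

Here the level is ωB97M-V/def2-TZVP//B3LYP-D3(BJ)/def2-SVP in the gas phase, energies are told in electronic energy and a barrier is measured from the separated molecules, save where something else is named. In the calculation, going from the methoxymethyl member to the cyano member lowers the barrier in electronic energy above the separated molecules at ωB97M-V/def2-TZVP//B3LYP-D3(BJ)/def2-SVP in the gas phase by 4.9 kcal/mol, from -2.6 kcal/mol to -7.5 kcal/mol.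

Now to each transition state. By bond order is meant the Wiberg bond order in the IAO basis, by charge the IAO charge, at B3LYP-D3(BJ)/def2-SVP. The group stands next to S6, and the bond that S6 gives up is the one to ask about now. How far has S6-H6 come? The share of its change in bond order that S6-H6 has made at the transition state of the cyano member, 36%, is larger than that at the transition state of the methoxymethyl member, 26%. H6 is bound for O1, and how far has O1-H6 come? The share of its change in bond order that O1-H6 has made at the transition state of the cyano member, 38%, is larger than that at the transition state of the methoxymethyl member, 29%. Set against each other inside one member, O1-H6 and S6-H6 are about equally far along at the transition state of the methoxymethyl member, and at the transition state of the cyano member, O1-H6 and S6-H6 are about equally far along. The other bond at S6 is C7-S6. The share of its change in bond order that C7-S6 has made at the transition state of the methoxymethyl member, 22%, is larger than that at the transition state of the cyano member, 15%. Over the whole step, the transition state is early in both members.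

Where does the step end? The reaction energy in electronic energy between the separate, relaxed molecules of the two sides at ωB97M-V/def2-TZVP//B3LYP-D3(BJ)/def2-SVP in the gas phase for the methoxymethyl member, -46.4 kcal/mol, is lower than that for the cyano member, -44.5 kcal/mol. A second look at the barriers: the barrier in electronic energy above the separated molecules at B3LYP-D3(BJ)/def2-SVP in the gas phase for the cyano member, -12.2 kcal/mol, is lower than that for the methoxymethyl member, -9.7 kcal/mol.

Back at the transition state, the charges come next. On the carbon side, the charge on C7 at the transition state of the methoxymethyl member, 0.36 e, and that at the transition state of the cyano member, 0.38 e, are about the same. On the sulfur side, the charge on S6 at the transition state of the cyano member, -0.23 e, is more negative than that at the transition state of the methoxymethyl member, -0.17 e, and for the moving hydrogen, the charge on H6 at the transition state of the cyano member, 0.19 e, is more positive than that at the transition state of the methoxymethyl member, 0.16 e. At the receiving oxygen, the charge on O1 at the transition state of the methoxymethyl member, -0.43 e, is more negative than that at the transition state of the cyano member, -0.39 e. Does the charge on O1 go along with the barrier here?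

In this pair the lower barrier in electronic energy above the separated molecules at ωB97M-V/def2-TZVP//B3LYP-D3(BJ)/def2-SVP in the gas phase goes with the less negative charge on O1 at the transition state.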